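Read from the drawings, the two reactions share one partner and differ at one atom. One member is `CC[N+:8](=[CH2:3])[O-:7].FC(F)(F)[C:4]1=[CH:2]CCC1>>CC[N:8]1[CH2:3][C@:4]2(C(F)(F)F)CCC[C@@H:2]2[O:7]1`. The other member is `CC[N+:8](=[CH2:3])[O-:7].O=C(C(F)(F)F)[C:4]1=[CH:2]CCC1>>CC[N:8]1[CH2:3][C@@:4]2(C(=O)C(F)(F)F)CCC[C@H:2]2[O:7]1`. In both, the nitrone `[CH2:3]=[N+:8]([O-:7])CC` brings an ethyl group on N8, a methylene end at C3 and the oxygen O7. The other partner is a cyclopentene with the double bond C4-C2. C2 carries a hydrogen, and C4 carries the varied group, trifluoromethyl in one member and trifluoroacetyl in the other. Two bonds form, C3-C4 and O7-C2. The varied group stands on an atom that gains a bond, and C2 lies next to that atom. The trifluoroacetyl group joins C4 through its carbonyl carbon, and the trifluoromethyl group joins C4 through a carbon bearing three fluorines.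

The forecaster reasoned that both members would build a quaternary carbon at C4 and that this burden would roughly cancel between them. The forecaster pictured the nitrone as the electron-rich partner, and it reasoned that an acceptor should speed the addition by lowering the empty orbital of the alkene. The forecaster expected the trifluoroacetyl group to act as a strong acceptor because its carbonyl would be conjugated with the alkene. The forecaster judged the trifluoromethyl group to be only inductively withdrawing and expected it to lower that orbital by less. The forecaster concluded that the trifluoroacetyl member would have the lower barrier, by the margin a conjugated acceptor should confer over an inductive one.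

Unless something else is named, an energy here is an electronic energy at ωB97M-V/def2-TZVP on geometries from B3LYP-D3(BJ)/def2-SVP in the gas phase and a barrier is counted from the separated molecules. On the ranking of the two members: the blind forecast that the trifluoroacetyl member would have the lower barrier holds: the barrier in electronic energy above the separated molecules at ωB97M-V/def2-TZVP//B3LYP-D3(BJ)/def2-SVP in the gas phase for the trifluoroacetyl member, 1.2 kcal/mol, is lower than that for the trifluoromethyl member, 6.8 kcal/mol. The blind forecast of 4.0 kcal/mol for the gap by which the trifluoroacetyl member would lie below the other, both barriers taken in electronic energy above the separated molecules at ωB97M-V/def2-TZVP//B3LYP-D3(BJ)/def2-SVP in the gas phase, came out 1.6 kcal/mol too small, which counts as a hit. In the calculation, the barrier in electronic energy above the separated molecules at ωB97M-V/def2-TZVP//B3LYP-D3(BJ)/def2-SVP in the gas phase of the trifluoroacetyl member lies 5.6 kcal/mol below that of the trifluoromethyl member.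

Bond orders are Wiberg bond orders in the IAO basis, at B3LYP-D3(BJ)/def2-SVP. At each saddle point the reacting atoms form a ring of five atoms. The varied group stands on C4. The next bond to ask about is C3-C4. In the optimised structures, C3-C4 at the transition state of the trifluoromethyl member, 2.22 Å, is shorter than that bond at the transition state of the trifluoroacetyl member, 2.38 Å. As for progress in bond order, the share of its change in bond order that C3-C4 has made at the transition state of the trifluoromethyl member, 37%, is larger than that at the transition state of the trifluoroacetyl member, 25%. The other new bond, O7-C2, closes at the carbon next to C4. Its distance comes next: O7-C2 at the transition state of the trifluoromethyl member, 2.07 Å, is longer than that bond at the transition state of the trifluoroacetyl member, 1.81 Å. Its progress reads the same way across the pair: the share of its change in bond order that O7-C2 has made at the transition state of the trifluoroacetyl member, 54%, is larger than that at the transition state of the trifluoromethyl member, 39%. Within each member, at the transition state of the trifluoromethyl member, O7-C2 and C3-C4 are about equally far along; at the transition state of the trifluoroacetyl member, O7-C2 is further along than C3-C4. On the position along the path, the transition state is early in both members. At the end of the step, the reaction energy in electronic energy between the separate, relaxed molecules of the two sides at ωB97M-V/def2-TZVP//B3LYP-D3(BJ)/def2-SVP in the gas phase for the trifluoromethyl member, -39.4 kcal/mol, is lower than that for the trifluoroacetyl member, -33.1 kcal/mol. For comparison, the barrier in electronic energy above the separated molecules at B3LYP-D3(BJ)/def2-SVP in the gas phase for the trifluoromethyl member, 0.9 kcal/mol, is higher than that for the trifluoroacetyl member, -3.4 kcal/mol.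

Does the C3-C4 distance at the transition state go along with the barrier here?

In this pair the lower barrier in electronic energy above the separated molecules at ωB97M-V/def2-TZVP//B3LYP-D3(BJ)/def2-SVP in the gas phase goes with the longer C3-C4 distance at the transition state.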